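Notes to self on the nitrile oxide plus enol ether case. What the forecaster could see: the two drawn reactants, the drawn product, the list of bonds that change, and the level and medium that were asked for. What it could not see: any energy, any length, any bond order from the calculation.

The structures, to begin with. Partner A is `CC(C)[C:5]#[N+:6][O-:2]`, which bears O2, C5 and N6, and partner B is `C/[CH:4]=[CH:7]/OC`, which bears C4 and C7. The whole labelled reaction is `CC(C)[C:5]#[N+:6][O-:2].CO/[CH:7]=[CH:4]/C>>CO[C@@H:7]1[O:2][N:6]=[C:5](C(C)C)[C@H:4]1C`. Read as drawn, C5-C4 forms and O2-C7 forms, and the product `CO[C@@H:7]1[O:2][N:6]=[C:5](C(C)C)[C@H:4]1C` holds a five-membered ring. C7 carries the methoxy group and C4 carries a methyl group. C5 carries the isopropyl group.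

Now the forecast, retold briefly. The forecaster reasoned that the methoxy group on C7 pushes electron density toward C4, so that C4 should be the nucleophilic end of the alkene. It reasoned that C5 is the electrophilic end of the dipole, so the strongest orbital interaction should be the one between C5 and C4. From this it expected C5-C4 to be the shorter of the two new contacts at the saddle point, and it expected O2-C7 to stay long. For the barrier, the forecaster argued that nitrile oxide additions to plain alkenes are not costly, and that the pairing of these two partners should keep the cost down even with two alkyl groups meeting at one new bond. The forecaster thought that trading a pi bond and the dipole's pi system for two sigma bonds and a ring should release a lot of energy. On that ground it expected an early transition state with both new bonds still long.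

On to the calculation, geometry before anything else. At the saddle point the reacting atoms form a ring of five atoms, and along the path the bonds change in one stage. The optimised structure has C5-C4 measuring 2.20 Å at the transition state. The forecast of 2.20 Å for C5-C4 is exactly the calculated value and counts as a hit. For reference, the same contact ends as C5-C4 measuring 1.52 Å at the product end of the path. The second contact shows O2-C7 measuring 2.50 Å at the transition state. For this oxygen-carbon distance, the forecast of 2.55 Å for O2-C7 is 0.05 Å longer than the calculated value and counts as a hit. This contact ends as O2-C7 measuring 1.43 Å at the product end of the path.

Next question: how far have the bonds come? A word on definitions is needed here: the charges are IAO charges and the bond orders are of Wiberg's kind, in the IAO basis, at B3LYP-D3(BJ)/def2-SVP. In those terms, C5-C4 stands at 30% of its change in bond order at the transition state, and O2-C7 stands at 17% of its change in bond order. Worth writing down too that on average the two forming bonds stand at 23% of their change in bond order. As to where the saddle point lies on the path, the blind forecast that the transition state would be early holds: the saddle point is early.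

The frontier orbitals are worth a line for later use: the gap from the HOMO of partner B to the LUMO of partner A at B3LYP-D3(BJ)/def2-SVP, 6.4 eV, is smaller than the gap from the HOMO of partner A to the LUMO of partner B at B3LYP-D3(BJ)/def2-SVP, 7.6 eV. The charge flow between the two molecules goes with that line, as partner B has given up 0.11 e of charge at the transition state.

Finally the energies. Convention for everything below: unless something else is named, an energy here is an electronic energy at ωB97M-V/def2-TZVP on geometries from B3LYP-D3(BJ)/def2-SVP in the gas phase, and a barrier is counted from the separated molecules. The overall change comes out as a reaction energy in electronic energy between the separate, relaxed molecules of the two sides at ωB97M-V/def2-TZVP//B3LYP-D3(BJ)/def2-SVP in the gas phase that comes to -53.6 kcal/mol. At the level of the geometries there is a split of the climb into parts: the 18.2 kcal/mol of electronic energy to distort partner A, the 6.6 kcal/mol of electronic energy to distort partner B and the electronic interaction energy of -16.8 kcal/mol between them add up to the barrier of 8.0 kcal/mol in electronic energy above the separated molecules at B3LYP-D3(BJ)/def2-SVP in the gas phase. With the better single-point energy, the calculation arrives at a barrier in electronic energy above the separated molecules at ωB97M-V/def2-TZVP//B3LYP-D3(BJ)/def2-SVP in the gas phase that comes to 13.0 kcal/mol. On the height of this climb, the blind forecast of 12.5 kcal/mol for the barrier in electronic energy above the separated molecules at ωB97M-V/def2-TZVP//B3LYP-D3(BJ)/def2-SVP in the gas phase lies 0.5 kcal/mol under the calculated value and counts as a hit.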